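What stays the same in both reactions is the allyl chain on sulfur and the oxygen on that sulfur, as the two drawn reactions show: `COC(=O)c1ccc([S@:2]([CH2:1][CH:5]=[CH2:7])=[O:4])cc1>>COC(=O)c1ccc([S:2][O:4][CH2:7][CH:5]=[CH2:1])cc1` and `CC(C)C[S@:2]([CH2:1][CH:5]=[CH2:7])=[O:4]>>CC(C)C[S:2][O:4][CH2:7][CH:5]=[CH2:1]`. On the left, S2 carries O4 and C1, and the double bond lies between C5 and C7. On the right, O4 sits between S2 and C7, and the double bond has moved to the other end of the chain.

Which bonds change? C7-O4 forms and C1-S2 breaks. C5-C1 rises to a double bond, C7-C5 drops to a single bond, and S2-O4 drops to a single bond. At the transition state the reacting atoms S2, O4, C7, C5 and C1 form a ring of five atoms.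

What differs? Only the group on S2. In the 4-(methoxycarbonyl)phenyl member, S2 bears a benzene ring with the ester group at the para position. In the isobutyl member, S2 bears a branched chain joined through a methylene carbon. S2 loses a bond in this step, and the varied group stands directly on that reacting atom.

Does this change reach the barrier, and in which direction? Barriers are counted from the reactant at its lowest located minimum; unless something else is named they are given in electronic energy, in the gas phase, at ωB97M-V/def2-TZVP//B3LYP-D3(BJ)/def2-SVP. In the calculation, from the 4-(methoxycarbonyl)phenyl member to the isobutyl member the barrier in electronic energy above the reactant at its lowest located minimum at ωB97M-V/def2-TZVP//B3LYP-D3(BJ)/def2-SVP in the gas phase goes up by 1.5 kcal/mol, from 23.9 kcal/mol to 25.4 kcal/mol.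

The transition states come next. Bond orders are Wiberg bond orders in the IAO basis and charges are IAO charges, at B3LYP-D3(BJ)/def2-SVP. The varied group stands on S2, and the bond to ask about is C1-S2. How far has it come beside C7-O4? C1-S2 is further along than C7-O4 at the transition state of the 4-(methoxycarbonyl)phenyl member, and at the transition state of the isobutyl member, C1-S2 is further along than C7-O4.

What of the mean progress of these two bonds, and of the charges on the atoms at the other end of the ring? The two members are about the same in the mean share of their change in bond order that the two forming and breaking bonds have made, the charge on C7, the charge on C1 and the charge on O4, all at the transition state.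

S2 itself remains. What charge does it carry at the saddle point? The charge on S2 at the transition state of the isobutyl member, 0.65 e, is more negative than that at the transition state of the 4-(methoxycarbonyl)phenyl member, 0.71 e.

How evenly do the bonds change in each member? The synchronicity at the transition state of the isobutyl member, 0.79, is larger than that at the transition state of the 4-(methoxycarbonyl)phenyl member, 0.73.

Where on the path does the saddle point stand? The transition state is central in both members.

Where does the step end? For the two sides of the reaction, the reaction energy in electronic energy between the separate, relaxed molecules of the two sides at ωB97M-V/def2-TZVP//B3LYP-D3(BJ)/def2-SVP in the gas phase for the 4-(methoxycarbonyl)phenyl member, 0.0 kcal/mol, and that for the isobutyl member, 0.4 kcal/mol, are about the same.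

The method behind the optimised structures has its own barriers, and the barrier in electronic energy above the reactant at its lowest located minimum at B3LYP-D3(BJ)/def2-SVP in the gas phase for the isobutyl member, 13.0 kcal/mol, is higher than that for the 4-(methoxycarbonyl)phenyl member, 10.9 kcal/mol.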